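A: Start with what the forecaster could see. It had the drawn reactant `[H]/[N:3]=[C:1](N)/C([NH2:9])=C(\N)C=C`, the drawn product `[H]/N=C(/C(=[NH2+])C=C)[C-](N)N`, the list of bonds that change, the level and the medium. It had no number of the calculation.

B: And what do the drawings alone say?

A: A hydrogen changes nitrogens. N9-H9 breaks and N3-H9 forms. N9 sits on the carbon next to C1, and N3 is doubly bonded to C1 in the reactant. With the labels the step is `[H]/[N:3]=[C:1](N)/C(=C(\N)C=C)[NH2:9]>>[H]/[N:9]=C(/C(=[NH2+])C=C)[C-:1](N)[NH2:3]`. The reacting atoms close a ring of five atoms at the transition state.

B: How did the forecaster get from that ring to a barrier?

A: The forecaster reasoned that a transfer across so small a ring would bend the angle at the moving hydrogen away from linear. It thought that the hydrogen would never be gripped comfortably by both nitrogens at once. That alone should push the barrier up, in the forecaster's view.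

B: And the product side?

A: The drawn product carries a negative formal charge on C1 and a positive one on the remote nitrogen. The forecaster argued that amino groups would do a poor job of stabilizing a neighbouring carbanion. It reasoned that the charged product should therefore lie above the reactant in energy. From this the forecaster concluded that the transition state would be late, with the new bond to N3 expected to be already short and the old bond to N9 expected to be stretched.

B: Then the geometry. What does the saddle point look like?

A: The calculation gives 1.08 Å for N3-H9 and 1.73 Å for N9-H9 at the transition state. For reference, it gives N9-H9 measuring 1.02 Å at the reactant end of the path and N3-H9 measuring 1.02 Å at the product end of the path.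

B: How far along are the two bonds in bond order?

A: A word on definitions: the charges are IAO charges and the bond orders are of Wiberg's kind, in the IAO basis. The calculation finds N3-H9 with a bond order of 0.70 at the transition state and N9-H9 with a bond order of 0.19. On progress, on average the two forming and breaking bonds stand at 80% of their change in bond order. As for the sequence, along the path N3-H9 and N9-H9 change together.

B: Which nitrogen takes up charge on the way?

A: The calculation puts -0.47 e on N9 at the reactant end of the path, and then -0.69 e on N9 at the transition state.

B: Now the energies. What is the convention?

A: One sentence settles it: what follows is electronic energy at B3LYP-D3(BJ)/def2-SVP in the gas phase wherever nothing else is named, with each barrier counted from the minimum at the reactant end of the path. The calculation gives a 35.1 kcal/mol barrier in electronic energy above the minimum at the reactant end of the path at B3LYP-D3(BJ)/def2-SVP in the gas phase. For the step as a whole it gives a reaction energy of 31.5 kcal/mol in electronic energy between the minima at the two ends of the path at B3LYP-D3(BJ)/def2-SVP in the gas phase.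

B: Then item by item. The barrier?

A: On the barrier: the blind forecast of 36.0 kcal/mol for the barrier in electronic energy above the minimum at the reactant end of the path at B3LYP-D3(BJ)/def2-SVP in the gas phase came out 0.9 kcal/mol too high, which counts as a hit.

B: The position of the transition state?

A: On the position: the blind forecast that the transition state would be late holds: this is a late transition state.

B: The forming bond?

A: On N3-H9: the blind forecast of 1.22 Å for N3-H9 at the transition state came out 0.14 Å too long, which counts as a hit.

B: And the breaking bond?

A: On N9-H9: the forecast of 1.38 Å for N9-H9 came out 0.35 Å too short.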